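`Clc1cccc([C:5]2=[C:7](Cl)[CH2:6][C:1](=[O:3])[CH2:4]2)c1`

The carbonyl carbon C1 has two methylene neighbours, C4 and C6, in the five-membered ring of the ketone on the left of `Clc1cccc([C:5]2=[C:7](Cl)[CH2:6][C:1](=[O:3])[CH2:4]2)c1>>[O+:3]#[C-:1].Clc1cccc([C:5]([C:7](Cl)=[CH2:6])=[CH2:4])c1`. As drawn, from left to right, this step is a cheletropic loss of carbon monoxide from a cyclic ketone to a diene. C6 is bonded to C7, which bears a chlorine atom, and C4 is bonded to C5, which bears an aryl group with a chlorine atom at its meta position. C5 and C7 are joined by the double bond of the five-membered ring, and neither of them carries a hydrogen. C6-C1 and C4-C1 break, and C1 leaves with its oxygen O3 as carbon monoxide, `[C-:1]#[O+:3]`, drawn with a triple bond between C1 and O3. The other product is `[CH2:6]=[C:7](Cl)[C:5](=[CH2:4])c1cccc(Cl)c1`, an open chain of four carbons in the order C4, C5, C7, C6. C6-C7 rises to a double bond, C5-C4 rises to a double bond, and C7-C5 drops to a single bond. C4 and C6 are the two ends of that chain, each with two hydrogens. Every barrier here is an electronic energy at B3LYP-D3(BJ)/def2-SVP; as its zero a barrier has the reactant at its lowest located minimum; nothing was optimised in a solvent model: the gas-phase geometries are kept, and the energy in such a model is computed on them as they are. The barrier of this step is 58.1 kcal/mol in a conductor-like polarizable continuum model of acetonitrile, 60.1 kcal/mol in the SMD (solvation model based on density) continuum model of acetonitrile; that makes a shift of +2.0 kcal/mol. With 453 steps of this class counted, this change of model moves the barrier by +1.3 kcal/mol in the median; +1.0 kcal/mol to +2.1 kcal/mol covers eight of ten steps; this step is one of the counted; it lies within that span. With a further step of the class in view, the barrier in the SMD model of acetonitrile is estimated as the one in the conductor-like model of acetonitrile plus 1.3 kcal/mol; that estimate has a margin of 0.8 kcal/mol (so far does the span reach from its median); the margin is on the shift alone, not on how true either model is; at 0.8 kcal/mol the margin is over half of the median's 1.3 kcal/mol: the rule says which way the barrier shifts rather than how far. With this step's own numbers the rule reads 58.1 kcal/mol plus 1.3 kcal/mol, or 59.4 kcal/mol, beside 60.1 kcal/mol computed in the SMD model of acetonitrile; the two lie 0.7 kcal/mol apart, inside the margin; with nothing added the gap would be 2.0 kcal/mol.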